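Two small molecules, `C[CH:6]=[N+:2]=[N-:7]` and `CS(=O)(=O)/[CH:4]=[CH:1]/C`, can join in four ways, and the paths differ in which ends meet and in how the groups are arranged on the new ring. One molecule offers a chain of three atoms, C6, N2 and N7, with a methyl group on C6. The other offers the double bond C1-C4, with a methyl group on C1 and a methylsulfonyl group on C4.

Path 1 is drawn as `C[CH:6]=[N+:2]=[N-:7].CS(=O)(=O)/[CH:4]=[CH:1]/C>>CS(=O)(=O)[C@H:4]1[N:7]=[N:2][C@H:6](C)[C@@H:1]1C`. Here C6-C1 forms and N7-C4 forms, and the product is `CS(=O)(=O)[C@H:4]1[N:7]=[N:2][C@H:6](C)[C@@H:1]1C`. Path 4 joins the ends the other way round: C6-C4 forms and N7-C1 forms, and the product is `CS(=O)(=O)[C@@H:4]1[C@@H:6](C)[N:2]=[N:7][C@H:1]1C`. Path 2 makes the same two bonds as path 1 and ends in `CS(=O)(=O)[C@@H:4]1[N:7]=[N:2][C@H:6](C)[C@H:1]1C`, with another arrangement of the groups on the ring. Path 3 makes the same two bonds as path 4 and ends in `CS(=O)(=O)[CH:4]1[C@H:6](C)[N:2]=[N:7][C@H:1]1C`, again with its own arrangement of the groups. In all four drawings C6-N2 drops to a single bond, C1-C4 drops to a single bond, and a ring of five atoms closes.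

What does each path look like at its transition state? What barrier does each one have? And what separates paths that share their new bonds?

Start with the bonds and the atoms. For the numbers that describe them, the bond orders are of Wiberg's kind, in the IAO basis and the charges are IAO charges, at B3LYP-D3(BJ)/def2-SVP. At each transition state the reacting atoms form a ring of five atoms. How far have the two new bonds come on each path? On average the two forming bonds stand at 32% of their change in bond order at the transition state of path 1. With the ends joined the other way round, on average the two forming bonds stand at 34% of their change in bond order at the transition state of path 4. For the partner of path 1, on average the two forming bonds stand at 31% of their change in bond order at the transition state of path 2. For the partner of path 4, on average the two forming bonds stand at 35% of their change in bond order at the transition state of path 3.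

The sulfonyl group stands on C4 in every drawing, and that atom is the next place to look. Path 1 shows a charge of -0.44 e on C4 at the transition state of path 1, and path 4 shows a charge of -0.42 e on C4 at the transition state of path 4. Path 2 shows a charge of -0.44 e on C4 at the transition state of path 2, and path 3 shows a charge of -0.43 e on C4 at the transition state of path 3.

Now the heights of the four passes. For all the energies that come next, here the level is ωB97M-V/def2-TZVP//B3LYP-D3(BJ)/def2-SVP in the gas phase, energies are told in electronic energy and a barrier is measured from the separated molecules, save where something else is named. How high is each barrier? In rising order of the barrier in electronic energy above the separated molecules at ωB97M-V/def2-TZVP//B3LYP-D3(BJ)/def2-SVP in the gas phase: path 4, 6.8 kcal/mol; path 3, 8.5 kcal/mol, and path 2, 8.7 kcal/mol, about the same; path 1, 10.5 kcal/mol. Across the four, the calculation has a range of 3.7 kcal/mol between the lowest and the highest value of the barrier in electronic energy above the separated molecules at ωB97M-V/def2-TZVP//B3LYP-D3(BJ)/def2-SVP in the gas phase in the series. Paths 3 and 4 share their new bonds, and for this pair the barrier in electronic energy above the separated molecules at ωB97M-V/def2-TZVP//B3LYP-D3(BJ)/def2-SVP in the gas phase of path 4 lies 1.7 kcal/mol below that of path 3. The comparison of these two comes out plainly: path 4 is favoured over path 3, of the paths computed. Path 1 stands beside them as well, and the barrier in electronic energy above the separated molecules at ωB97M-V/def2-TZVP//B3LYP-D3(BJ)/def2-SVP in the gas phase of path 4 lies 3.7 kcal/mol below that of path 1. For path 2, the barrier in electronic energy above the separated molecules at ωB97M-V/def2-TZVP//B3LYP-D3(BJ)/def2-SVP in the gas phase of path 4 lies 1.9 kcal/mol below that of path 2.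

What sets the transition states apart? One question is whether the two new bonds keep pace with each other. In rising order of the synchronicity at the transition state: path 2, 0.79, and path 1, 0.81, about the same; path 3, 0.98, and path 4, 1.00, about the same. On the path with C6-C4 and N7-C1 in the making, the optimised structure gives a direct answer: N7-C1 and C6-C4 are about equally far along at the transition state of path 4. Where do these structures stand along the way from molecules to ring? The transition state is early in all four paths.

The products have their numbers too. Path 1 comes to a reaction energy of -41.0 kcal/mol in electronic energy between the separate, relaxed molecules of the two sides at ωB97M-V/def2-TZVP//B3LYP-D3(BJ)/def2-SVP in the gas phase on path 1. Path 4 comes to a reaction energy of -43.4 kcal/mol in electronic energy between the separate, relaxed molecules of the two sides at ωB97M-V/def2-TZVP//B3LYP-D3(BJ)/def2-SVP in the gas phase on path 4. Path 2 comes to a reaction energy of -42.0 kcal/mol in electronic energy between the separate, relaxed molecules of the two sides at ωB97M-V/def2-TZVP//B3LYP-D3(BJ)/def2-SVP in the gas phase on path 2. Path 3 comes to a reaction energy of -40.6 kcal/mol in electronic energy between the separate, relaxed molecules of the two sides at ωB97M-V/def2-TZVP//B3LYP-D3(BJ)/def2-SVP in the gas phase on path 3.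

The level used for the geometries has barriers of its own, for the reader to set beside those above. Path 4 has a 0.8 kcal/mol barrier in electronic energy above the separated molecules at B3LYP-D3(BJ)/def2-SVP in the gas phase on path 4. Path 3 has a 2.0 kcal/mol barrier in electronic energy above the separated molecules at B3LYP-D3(BJ)/def2-SVP in the gas phase on path 3. Path 2 has a 3.9 kcal/mol barrier in electronic energy above the separated molecules at B3LYP-D3(BJ)/def2-SVP in the gas phase on path 2. Path 1 has a 5.8 kcal/mol barrier in electronic energy above the separated molecules at B3LYP-D3(BJ)/def2-SVP in the gas phase on path 1.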